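At the reactant end of the path, with every bond still as drawn, the molecule is the bicycle `C[C@@]1(C(F)(F)F)C[C@:5]2(C)[N:2]=[CH:8][C@H:3]1[N:7]=[N:9]2`, and the whole step reads `C[C@@]1(C(F)(F)F)C[C@:5]2(C)[N:2]=[CH:8][C@H:3]1[N:7]=[N:9]2>>C[C@@]1(C(F)(F)F)C[C:5](C)=[N:2][CH:8]=[CH:3]1.[N:7]#[N:9]`. As drawn, from left to right, this step is a retro-Diels-Alder loss of dinitrogen from the bicyclic adduct of an azine and an alkene.

Take the reactant atom by atom. C5 and C3 are the two bridgeheads, and three bridges of two atoms each run between them. One bridge is the azo unit: N9 is bonded to C5, N7 is bonded to C3, and a double bond joins the two nitrogens. The second bridge is the imine unit: N2 stands on C5, C8 stands on C3, and again a double bond joins the two bridge atoms. The third bridge is saturated, with a methylene carbon on C5 and a quaternary ring carbon on C3. Each of the three rings of the bicycle is six-membered.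

The groups are few. C5 bears a methyl group and no hydrogen, and its other neighbours are N2, N9 and the methylene carbon. C3 bears one hydrogen, and its other neighbours are N7, C8 and the quaternary carbon. That quaternary carbon, directly next to C3, carries a methyl group and a trifluoromethyl group, and the methylene carbon links it to C5. C8 bears one hydrogen. The three nitrogens carry no substituent.

Now read across the arrow. Two bonds break and none forms between atoms that were apart. C5-N9 breaks. N7-C3 breaks. N7 and N9 leave as `[N:7]#[N:9]`, and N9-N7 rises to a triple bond. What stays behind is `C[C@@]1(C(F)(F)F)C[C:5](C)=[N:2][CH:8]=[CH:3]1`, a single six-membered ring made up of C5, N2, C8, C3, the quaternary carbon and the methylene carbon. In that ring C5-N2 rises to a double bond, C8-N2 drops to a single bond, and C3-C8 rises to a double bond. C5 keeps its methyl group, C3 and C8 keep their hydrogens, and the quaternary carbon keeps its methyl and trifluoromethyl groups. C5 and C3 are drawn as stereocentres in the reactant, and the quaternary carbon is the one stereocentre drawn in the ring product.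

Energies are electronic, at B3LYP-D3(BJ)/def2-SVP in the gas phase, counted from the minimum at the reactant end of the path; how far a bond has come means the share made of its change in Wiberg bond order between the path's two ends. 7.0 kcal/mol is the barrier, -36.0 kcal/mol the reaction energy. The saddle point has C5-N9 at 1.80 Å (bond order 0.57) and N7-C3 at 1.85 Å (bond order 0.57). There the two breaking bonds have come 38% of their way on the mean; in its class, 376 steps computed alike, the median is 39% and eight of ten lie between 36% and 42%: this step lies inside that span. Halved at the median of their reaction energies, -35.3 kcal/mol, these steps show a median of 38% at the saddle points of the more downhill half and of 39% in the other half: within a point of each other: in this class the two halves do not part; this step is of the more downhill half. From class to class: of the 167 classes computed alike, the third whose median reaction energies are the most downhill (-107.9 kcal/mol to -35.0 kcal/mol) has its classes' saddle points at a median of 26%, the middle third 39%, the third at the uphill end (-7.8 kcal/mol to +38.4 kcal/mol) 51%; this step's class, at -35.3 kcal/mol, is of the first third; for related steps textbooks know this direction, the more downhill the earlier the saddle point, as the Hammond postulate. Within 3 points of the median of this step's class: there lie eight of ten or more of its steps, and so much a next step of the class has to allow for.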